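The question is which bonds change, and between which atoms, in the step `CC(C)(C)OC(=O)[CH:2]=[N+:3]=[N-:8].Cl[C:6]#[CH:9]>>CC(C)(C)OC(=O)[C@H:2]1[N:3]=[N:8][CH:9]=[C:6]1Cl`. On the left, C2 carries one hydrogen and a tert-butyl ester group, whose carbonyl carbon is attached directly to C2. C2 is doubly bonded to N3, and N3 to the terminal N8, with a formal positive charge on N3 and a formal negative charge on N8: this molecule, `CC(C)(C)OC(=O)[CH:2]=[N+:3]=[N-:8]`, is tert-butyl diazoacetate. The other molecule, `[CH:9]#[C:6]Cl`, is chloroacetylene: C6 carries the chlorine, C9 carries a hydrogen, and a triple bond joins the two. The step drawn here, read from left to right, is a 1,3-dipolar cycloaddition of a diazo compound to an alkyne. On the right stands one molecule, `CC(C)(C)OC(=O)[C@H:2]1[N:3]=[N:8][CH:9]=[C:6]1Cl`, with a ring of five atoms in the order C2, N3, N8, C9, C6 and no formal charges. Two bonds form: C2-C6 joins the diazo carbon to the chlorine-bearing alkyne carbon, and N8-C9 joins the terminal nitrogen to the hydrogen-bearing alkyne carbon. C2-N3 drops to a single bond. C6-C9 is a double bond in the product, where the alkyne has a triple bond. No bond between two atoms is gone. C2 carries four different substituents in the product: hydrogen, the ester group, N3 and C6, and it is drawn as one stereoisomer at this centre. Each reaction energy is taken between the separate, relaxed molecules of the two sides; the two levels differ in how the energy is computed, not in the structures: the geometries are those of B3LYP-D3(BJ)/def2-SVP; all energies are electronic energies in the gas phase. From B3LYP-D3(BJ)/def2-SVP to ωB97M-V/def2-TZVP this step's reaction energy goes from -50.8 kcal/mol to -53.0 kcal/mol, a shift of -2.2 kcal/mol. Over 479 counted steps of this class, shifts run from -4.2 kcal/mol to -0.6 kcal/mol in eight cases of ten, with a median of -2.4 kcal/mol; among those counted, this step lies inside that span. As to a further step of the class, take 2.4 kcal/mol off the value at B3LYP-D3(BJ)/def2-SVP, and the result estimates that step's reaction energy at ωB97M-V/def2-TZVP, usually to within 1.8 kcal/mol, that span's farthest reach from its median; such a margin covers the move from one level to the other and says nothing of the error left at the second. On this step: -50.8 kcal/mol less 2.4 kcal/mol gives -53.2 kcal/mol, where ωB97M-V/def2-TZVP gives -53.0 kcal/mol; the two values lie 0.2 kcal/mol apart, inside the margin.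

How often such an estimate holds was counted on some computed cases of the class; for further cases it may hold less often.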